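Notes to self, starting from the drawing: `C[SiH2:8][CH2:6][C@@H:5](C(=O)C(F)(F)F)[F:7]>>C[SiH2:8][F:7].O=C(C(F)(F)F)[CH:5]=[CH2:6]`. C5 carries F7, one hydrogen and a trifluoromethyl ketone. Its neighbour C6 is a methylene group, and C6 is bonded to Si8, which bears a methyl group and two hydrogens. Reading across the arrow, Si8-F7 forms, and Si8-C6 and C5-F7 break. C6-C5 rises to a double bond. The two products are `C[SiH2]F` and the ketone `C=CC(=O)C(F)(F)F`.

The step drawn here, read from left to right, is a four-centre beta-elimination of a 2-substituted ethylsilane.

Before any numbers, the forecaster reasoned that fluorophilic silicon would trade a silicon-carbon bond and a carbon-fluorine bond for a much stronger silicon-fluorine bond and a carbon-carbon pi bond. Conjugation of the new double bond with the carbonyl should add to that, so the reaction should end well below the reactant. The barrier was expected to be another matter. Fluoride should be a poor leaving group from carbon, and the forecaster expected awkward angles at silicon and carbon. The trifluoromethyl ketone should destabilize positive character developing at C5, and the silyl neighbour should offer only modest help against that.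

Now for the calculation. The setting, unless another is named: electronic energy, ωB97M-V/def2-TZVP//B3LYP-D3(BJ)/def2-SVP, the gas phase, with a barrier measured from the reactant at its lowest located minimum.

The saddle point stands at a barrier that comes to 37.3 kcal/mol in electronic energy above the reactant at its lowest located minimum at ωB97M-V/def2-TZVP//B3LYP-D3(BJ)/def2-SVP in the gas phase. The blind forecast of 41.0 kcal/mol for the barrier in electronic energy above the reactant at its lowest located minimum at ωB97M-V/def2-TZVP//B3LYP-D3(BJ)/def2-SVP in the gas phase lies 3.7 kcal/mol over the calculated value.

Next, the kinds of energy, one at a time. Zero-point energy comes first, with a barrier that comes to 36.0 kcal/mol in electronic energy with zero-point energy above the reactant at its lowest located minimum at ωB97M-V/def2-TZVP//B3LYP-D3(BJ)/def2-SVP in the gas phase. The next quantity is the heat that the climb to the saddle point takes up at constant pressure. The calculation has a barrier that comes to 35.9 kcal/mol in enthalpy above the reactant at its lowest located minimum at ωB97M-V/def2-TZVP//B3LYP-D3(BJ)/def2-SVP in the gas phase. Going on to the harmonic treatment, we get a barrier that comes to 36.0 kcal/mol in free energy (harmonic, 1 atm) above the reactant at its lowest located minimum at ωB97M-V/def2-TZVP//B3LYP-D3(BJ)/def2-SVP in the gas phase. Changing the standard state gives a barrier that comes to 36.0 kcal/mol in free energy (harmonic, 1 M) above the reactant at its lowest located minimum at ωB97M-V/def2-TZVP//B3LYP-D3(BJ)/def2-SVP in the gas phase. Treating the low modes differently yields a barrier that comes to 36.2 kcal/mol in free energy (low modes after Grimme, 1 atm) above the reactant at its lowest located minimum at ωB97M-V/def2-TZVP//B3LYP-D3(BJ)/def2-SVP in the gas phase. The same treatment in the other standard state yields a barrier that comes to 36.2 kcal/mol in free energy (low modes after Grimme, 1 M) above the reactant at its lowest located minimum at ωB97M-V/def2-TZVP//B3LYP-D3(BJ)/def2-SVP in the gas phase.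

Where does the count start? The reactant side is a single molecule. Counting from the end of the path gives a barrier that comes to 37.3 kcal/mol in electronic energy above the minimum at the reactant end of the path at ωB97M-V/def2-TZVP//B3LYP-D3(BJ)/def2-SVP in the gas phase.

Last, where the step leads. The path ends at a -24.9 kcal/mol reaction energy in electronic energy between the minima at the two ends of the path at ωB97M-V/def2-TZVP//B3LYP-D3(BJ)/def2-SVP in the gas phase. The optimisation method alone has a -22.7 kcal/mol reaction energy in electronic energy between the minima at the two ends of the path at B3LYP-D3(BJ)/def2-SVP in the gas phase. The separated molecules give a -20.2 kcal/mol reaction energy in electronic energy between the separate, relaxed molecules of the two sides at ωB97M-V/def2-TZVP//B3LYP-D3(BJ)/def2-SVP in the gas phase. The blind forecast of -19.0 kcal/mol for the reaction energy in electronic energy between the separate, relaxed molecules of the two sides at ωB97M-V/def2-TZVP//B3LYP-D3(BJ)/def2-SVP in the gas phase lies 1.2 kcal/mol over the calculated value and counts as a hit.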